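Groups first, read straight off the drawing: `COc1ccc([C:2](=[O:4])[Si:9](C)(C)C)cc1>>COc1ccc([C:2][O:4][Si:9](C)(C)C)cc1`. C2 is a carbonyl carbon with three partners: O4 through a double bond, Si9 through a single bond, and an aromatic ring. That ring is a benzene ring with a methoxy group para to C2. Si9 bears three methyl groups besides its bond to C2, and O4 has no other partner. The reactant is a neutral aryl ketone in which a trimethylsilyl group stands where a second carbon group stands in an ordinary ketone.

Now the change. The trimethylsilyl group moves across the carbon-oxygen unit, from C2 to O4: Si9-C2 breaks and Si9-O4 forms. C2-O4 drops to a single bond. The product is a neutral carbene: C2 now has two bonds, one to the ring and one to O4, and O4 now bears silicon, which makes it the oxygen of a silyl ether linked to the carbene carbon.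

Of this reaction's class 48 reactions are computed by us and summarised on a card (the numbers of one class's reactions, counted together); each is, as drawn, a 1,2-shift of silicon from carbon to oxygen in an acylsilane; without exception they start from an acylsilane with three hydrogens or three methyl groups on silicon, or an acetylsilane with two hydrogens and a carbon group on silicon. At ωB97M-V/def2-TZVP//B3LYP-D3(BJ)/def2-SVP in the gas phase, all energies are electronic; a barrier counts from the minimum at the reactant end of the path. The card's barriers have a median of 29.3 kcal/mol; eight of ten lie between 27.7 kcal/mol and 30.5 kcal/mol. For a member left out, the estimate by the others' median lies 0.9 kcal/mol from its calculated barrier on the mean; it comes within two kcal/mol for 85% of the members. Made without this reaction, the estimate is 29.3 kcal/mol. This reaction's own calculation finds a barrier of 27.4 kcal/mol. This reaction's barrier falls under the lower end of the span of eight of ten of the card's barriers. 1.9 kcal/mol too high: so the estimate came out, a miss larger than the card's mean error of 0.9 kcal/mol. At the saddle point, in eight of ten of the card's reactions Si9-O4 measures between 1.81 Å and 1.89 Å; the card's estimate is 1.84 Å, the calculated length 1.86 Å; in eight of ten of the card's reactions Si9-C2 measures between 2.04 Å and 2.09 Å; the card's estimate is 2.06 Å, the calculated length 2.03 Å.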